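Take the drawing first, `CCOc1cccc(-[n:3]2[n:4][n:7][c:1](C)[n:6]2)c1>>CCOc1cccc([N-:3][N+:6]#[C:1]C)c1.[N:4]#[N:7]`, and look at what sits on the reacting atoms. N3 carries an aryl ring, and on that aryl ring an ethoxy group stands meta to N3. C1 carries a methyl group. N4, N7 and N6 are bonded to ring atoms alone. As drawn, from left to right, this step is a loss of dinitrogen from a 2,5-disubstituted tetrazole to a nitrile imine.

What is the reactant, then? You have `CCOc1cccc(-[n:3]2[n:4][n:7][c:1](C)[n:6]2)c1`, and its heterocycle is a five-membered ring of four nitrogens and one carbon. Walk round it and you meet N3, N4, N7, C1 and N6, and N6 closes the ring onto N3. So N3 has three neighbours: N4, N6 and the aryl carbon. C1 also has three: N7, N6 and the methyl carbon. Are there formal charges on the left? As drawn, there are none.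

Which bonds change? Two ring bonds break, C1-N7 and N3-N4. Cut the ring at those two places, and how many fragments do you get? You get two. One fragment holds N4 and N7, and it is dinitrogen, `[N:4]#[N:7]`, with N4-N7 drawn as a triple bond. The other fragment is the open chain `C[C:1]#[N+:6][N-:3]c1cccc(OCC)c1`. In that chain, C1-N6 is drawn as a triple bond, N6 bears a formal positive charge and N3 bears a formal negative charge. What do the ends of the chain carry? C1 keeps its methyl group, and N3 keeps its aryl ring with the ethoxy group.

Electronic energies in the gas phase, barriers from the minimum at the reactant end of the path; both levels on geometries from B3LYP-D3(BJ)/def2-SVP. This step's barrier reads 39.7 kcal/mol at B3LYP-D3(BJ)/def2-SVP and 36.3 kcal/mol at B3LYP-D3(BJ)/def2-TZVP, a move by -3.4 kcal/mol. Its class, 40 steps computed alike, has a median of -3.4 kcal/mol for that change, with eight of ten from -3.6 kcal/mol to -3.3 kcal/mol: this step lies inside that span. A next step of this class computed alike: its barrier at B3LYP-D3(BJ)/def2-SVP plus the class's median, give or take 0.2 kcal/mol, is what to expect at B3LYP-D3(BJ)/def2-TZVP: it held in eight of ten or more of these steps. Tried on this step: 36.3 kcal/mol expected, 36.3 kcal/mol found at B3LYP-D3(BJ)/def2-TZVP: off by 0.0 kcal/mol, inside the allowance.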